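The forecaster saw two structures, the product and the bonds that change. It saw no energy, no length and no charge. On the page stood this step: `[CH2:2]=[O+:4][O-:9].c1csc([CH:3]=[CH2:7])c1>>c1csc([C@@H:3]2[CH2:2][O:4][O:9][CH2:7]2)c1`.

The step drawn here, read from left to right, is a 1,3-dipolar cycloaddition of a carbonyl oxide to an alkene.

Partner A is `[CH2:2]=[O+:4][O-:9]`, which bears C2, O4 and O9, and partner B is `[CH2:7]=[CH:3]c1cccs1`, which bears C3 and C7. The product holds a five-membered ring with two adjacent oxygen atoms, and a thienyl ring hangs on that ring. Two bonds form, C2-C3 and O9-C7.

What height of barrier would the structures suggest? The forecaster reasoned that a carbonyl oxide should be among the most reactive dipoles. It expected a narrow gap between the frontier orbitals of the two molecules. It thought the thienyl ring would lower the barrier further. A complex of the two should lie below the separated molecules, and the saddle point should rise only a short way above that complex. The forecaster concluded that the barrier from the separated molecules should be low, with the saddle point still above them.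

And the two new bonds? The forecaster argued that O9-C7 should be the more advanced one. It reasoned that the oxygen would be small and the terminal carbon accessible. C2-C3 was expected to lag and stay clearly longer, since it would link two carbons, one of them bearing the thienyl ring.

What look should the transition state have? The forecaster reasoned that two sigma bonds would form from a weak pi bond and a zwitterionic dipole. It judged the step strongly exothermic. It concluded that the transition state should be early, with both bonds long against their final values.

How high does the calculation place the saddle point? Unless something else is named, an energy here is an electronic energy at ωB97M-V/def2-TZVP on geometries from B3LYP-D3(BJ)/def2-SVP in the gas phase, and a barrier is counted from the separated molecules. The step as a whole comes with a reaction energy of -67.7 kcal/mol in electronic energy between the separate, relaxed molecules of the two sides at ωB97M-V/def2-TZVP//B3LYP-D3(BJ)/def2-SVP in the gas phase. For the saddle point there is first a barrier in electronic energy above the complex of the two partners at ωB97M-V/def2-TZVP//B3LYP-D3(BJ)/def2-SVP in the gas phase that comes to 2.6 kcal/mol. Beside it stands a barrier in electronic energy above the separated molecules at ωB97M-V/def2-TZVP//B3LYP-D3(BJ)/def2-SVP in the gas phase that comes to -2.6 kcal/mol. The blind forecast of 3.0 kcal/mol for the barrier in electronic energy above the separated molecules at ωB97M-V/def2-TZVP//B3LYP-D3(BJ)/def2-SVP in the gas phase lies 5.6 kcal/mol over the calculated value.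

Counted from the separated molecules this barrier is negative: the two first bind to a complex 5.2 kcal/mol below them, and the saddle point still lies below where they started.

Where do the new bonds stand at the saddle point? The product end of the path has a C2-C3 distance of 1.56 Å at the product end of the path, and the optimised structure has a C2-C3 distance of 2.48 Å at the transition state. The forecast of 2.45 Å for C2-C3 is 0.03 Å shorter than the calculated value and counts as a hit.

The second new bond ends with an O9-C7 distance of 1.42 Å at the product end of the path, and the same optimised structure shows an O9-C7 distance of 2.28 Å at the transition state. The forecast of 2.05 Å for O9-C7 is 0.23 Å shorter than the calculated value.

Has charge moved between the molecules by then? By bond order is meant the Wiberg bond order in the IAO basis, by charge the IAO charge, at B3LYP-D3(BJ)/def2-SVP. In the calculation, partner A has taken up 0.03 e of charge at the transition state, and partner B has given up 0.03 e of charge at the transition state.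

How far have the bonds come? Along the path the bonds change in one stage, and along the path O9-C7 and C2-C3 change together. The forming bonds show a C2-C3 bond order of 0.20 at the transition state and an O9-C7 bond order of 0.23. Two bonds already present in the partners show a C2-O4 bond order of 1.43 and a C3-C7 bond order of 1.63. C2-C3 has covered 17% of the way to its product bond order, and O9-C7 has covered 19% of the way to its product bond order. On average the two forming bonds stand at 18% of their change in bond order. The blind forecast that the transition state would be early holds: this is an early transition state.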